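Take the ring of `CC(C)C[C@@H:9]1[CH:2]=[CH:7][CH2:5][S@:1](=O)[O:4]1` and walk round it: S1, O4, C9, C2, C7, C5, then back to S1. That is a six-membered ring with sulfur and oxygen side by side. S1 also carries an oxygen outside the ring, and C9, the carbon next to O4, carries the isobutyl chain. C2 and C7 share the only double bond in the ring, and C5 is a plain methylene between C7 and S1.

The whole change, written out with its labels: `CC(C)C[C@@H:9]1[CH:2]=[CH:7][CH2:5][S@:1](=O)[O:4]1>>CC(C)C/[CH:9]=[CH:2]\[CH:7]=[CH2:5].O=[S:1]=[O:4]`.

As drawn, from left to right, this step is a retro-hetero-Diels-Alder loss of sulfur dioxide from a sultine to a diene.

Read the two sides against each other and the bookkeeping is quick. Two bonds break, C5-S1 and C9-O4. S1 and O4 leave as sulfur dioxide, `O=[S:1]=[O:4]`. O4-S1 rises to a double bond. The carbon chain ends up as the diene `[CH2:5]=[CH:7]/[CH:2]=[CH:9]\CC(C)C`. C2-C9 and C5-C7 each rise to a double bond, and C7-C2 drops to a single bond. On that chain C5 is the methylene end and C9 holds the isobutyl group.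

Three things are open: where the top of the pass lies, how high it stands, and how the two breaking bonds share the work. For reading the bonds, charges are IAO charges and bond orders are Wiberg bond orders in the IAO basis. For reading the energies, barriers are counted from the minimum at the reactant end of the path; unless something else is named they are given in electronic energy, in the gas phase, at B3LYP-D3(BJ)/def2-SVP. The path computed for this step runs through the exo saddle point.

C5-S1 and C9-O4 are the two bonds to watch on the way up. In the calculation, at 25% of the stretch of the path in which the bonds change the electronic energy at B3LYP-D3(BJ)/def2-SVP in the gas phase is 15.4 kcal/mol above the minimum at the reactant end of the path, with C5-S1 at 2.19 Å (bond order 0.59), C9-O4 at 1.75 Å (0.65).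

Where does the transition state lie on this path? The transition state lies at 42% of the stretch of the path in which the bonds change. Judged by how far the bond changes have come at the transition state, 56% on average (under 40% early, over 60% late), the transition state is central; the per cent of the stretch says where it lies on the way, which is another measure.

How high is the pass? The calculation gives a barrier of 19.7 kcal/mol in electronic energy above the minimum at the reactant end of the path at B3LYP-D3(BJ)/def2-SVP in the gas phase. Right beside it stands a barrier of 26.3 kcal/mol in electronic energy above the minimum at the reactant end of the path at ωB97M-V/def2-TZVP//B3LYP-D3(BJ)/def2-SVP in the gas phase.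

Do C9-O4 and C5-S1 change together or one after the other? Along the path C9-O4 and C5-S1 change together. Bond by bond, C9-O4 reaches half of its change at 37% of the stretch of the path in which the bonds change, and C5-S1 reaches half of its change at 39% of that stretch. The path runs in one stage.

Now read C5-S1 and C9-O4 once more on the other side of the pass. The calculation shows that at 99% of the stretch of the path in which the bonds change the electronic energy at B3LYP-D3(BJ)/def2-SVP in the gas phase is 10.0 kcal/mol above the minimum at the reactant end of the path, with C5-S1 at 2.77 Å (bond order 0.10), C9-O4 at 2.60 Å (0.04). At 99% of that stretch the path is not yet at its end: the energy there lies 3.7 kcal/mol above the minimum at the product end of the path. The step has a reaction energy of 6.3 kcal/mol in electronic energy between the minima at the two ends of the path at B3LYP-D3(BJ)/def2-SVP in the gas phase.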